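At the reactant end of the path, before any bond has started to change, the molecule is a closed four-membered ring that carries a carbonyl group and one carbon-carbon double bond. The reaction as drawn is `O=[C:5]1[CH:9]=[CH:2][C@@:3]1(F)C(F)(F)F>>O=[C:5]=[CH:9]/[CH:2]=[C:3](/F)C(F)(F)F`. As drawn, from left to right, this step is an electrocyclic ring opening of a cyclobutenone to a vinylketene.

Going around the ring of the reactant `O=[C:5]1[CH:9]=[CH:2][C@@:3]1(F)C(F)(F)F`, the atoms run C5, C9, C2, C3, and C3 is joined back to C5. C5 is the carbonyl carbon: it bears the oxygen by a double bond and has single bonds to C9 and C3. C9 and C2 share the double bond of the ring, and each of them bears one hydrogen. C3 has single bonds to C2 and C5 and bears one fluorine and one trifluoromethyl group. These four different neighbours make C3 a stereocentre of the reactant. The fluorine and the trifluoromethyl group are thus attached directly to one end of the bond that is going to break, and the carbonyl carbon is the other end of that bond.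

The product `O=[C:5]=[CH:9]/[CH:2]=[C:3](/F)C(F)(F)F` has no ring. C5-C3 breaks, and no new bond between two atoms forms anywhere in the step. The remaining changes are changes of bond order along the chain of carbons that is left. C5-C9 rises to a double bond. C5 keeps its double bond to oxygen as well, and this gives the ketene unit, in which C5 has two double bonds and bears no further group. C9-C2 drops to a single bond. C2-C3 rises to a double bond.

The substituents stay where they were. C9 and C2 each keep their hydrogen, and no hydrogen moves. C3 keeps the fluorine and the trifluoromethyl group and now has three neighbours, with C2 as its partner in the new double bond. The open chain thus runs from the ketene oxygen through C5, C9 and C2 to C3, which carries both fluorinated substituents at its far end.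

At B3LYP-D3(BJ)/def2-SVP in the gas phase: electronic energies, counted from the minimum at the reactant end of the path; a bond's progress is the share made of its change in Wiberg bond order between the path's two ends. This step's barrier is 22.6 kcal/mol and its reaction energy -5.3 kcal/mol. The saddle point in numbers: C5-C3 2.17 Å (bond order 0.35). At the saddle point the breaking bond has come 64% of its way; its class, 632 steps computed alike, has a median of 59%, with eight of ten from 56% to 63%: this step lies at the upper edge of that span, within a point of its end. Cut in two at their median reaction energy, -1.5 kcal/mol, these steps part so: the half with the lower reaction energies has its saddle points at a median of 58%, the other half at 60%: in this class the bonds have come less far at the saddle points of the steps with the lower reaction energies; this step is of the half with the lower reaction energies. Three classes computed alike, in the order of their median reaction energies, each with that median and with the median of how far the bonds have come at its saddle points: a Curtius rearrangement, 165 steps: -47.7 kcal/mol, 35%; a transfer of two hydrogens from an amine borane to an imine, 36 steps: -19.1 kcal/mol, 38%; this step's class, 632 steps: -1.5 kcal/mol, 59%. Within 4 points of the median of this step's class: there lie eight of ten or more of its steps, and so much a next step of the class has to allow for; less far the lower that next step's reaction energy. At the more reliable ωB97M-V/def2-TZVP the median reaction energy for the Curtius rearrangement would be about -56 kcal/mol in place of -47.7 kcal/mol.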